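Two bonds have to be made in `C1C[N+:4]([O-:8])=[CH:1]C1.C/[CH:2]=[CH:9]/[N+](=O)[O-]>>C[C@H:2]1[C@@H:1]2CCC[N:4]2[O:8][C@@H:9]1[N+](=O)[O-]`: C1-C2 and O8-C9. The step drawn here, read from left to right, is a 1,3-dipolar cycloaddition of a nitrone to an alkene.

Start with what the drawing itself shows, the one thing here that needs no trust. In the left partner N4 stands in a ring of five atoms, carries a positive formal charge, holds O8 with its negative formal charge and is double-bonded to C1. In the right partner C2 and C9 share a double bond; C2 bears a methyl group and C9 the nitro group. As drawn, no bond has to break outright. C1-N4 drops to a single bond, and C2-C9 drops to a single bond. On the right of the arrow N4 and O8 carry no formal charge, and C1, C2, C9, O8 and N4 make a new ring of five atoms, fused to the old ring along C1-N4. Check the count: C2 joins C1, C1 joins N4, N4 joins O8, O8 joins C9, C9 joins C2.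

The drawing gives two ends; the way between them has to be calculated. The path in the calculation is the endo one, and the reacting atoms form a ring of five atoms at its transition state. From here on, the level is B3LYP-D3(BJ)/def2-SVP in the gas phase, the energies are given in electronic energy and a barrier is counted from the complex of the two partners, unless something else is named. Bond orders are Wiberg bond orders in the IAO basis.

How far apart are C1 and C2, and O8 and C9, at the opening of the stretch that matters? 2% of the way along the stretch of the path in which the bonds change, the electronic energy at B3LYP-D3(BJ)/def2-SVP in the gas phase lies 3.8 kcal/mol above the complex of the two partners; C1-C2 measures 2.58 Å (bond order 0.09), O8-C9 measures 2.56 Å (0.06).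

Where, then, does the transition state lie? The transition state is reached at 43% of the stretch of the path in which the bonds change. How high does it stand? The calculation finds a barrier that comes to 12.4 kcal/mol above the complex of the two partners, in electronic energy at B3LYP-D3(BJ)/def2-SVP in the gas phase. Beside it stands a barrier that comes to 16.3 kcal/mol above the complex of the two partners, in electronic energy at ωB97M-V/def2-TZVP//B3LYP-D3(BJ)/def2-SVP in the gas phase.

Is that transition state early or late? Judged by how far the bond changes have come at the transition state, 38% on average (under 40% early, over 60% late), the transition state is early; the per cent of the stretch says where it lies on the way, which is another measure. Which new bond has come further there, C1-C2 or O8-C9? At the transition state, C1-C2 is further along than O8-C9.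

Do C1-C2 and O8-C9 change together, or one after the other? Along the path C1-C2 changes before O8-C9. Where along the stretch does each reach its midpoint? C1-C2 is half changed at 42% of the stretch of the path in which the bonds change, and O8-C9 is half changed at 68% of that stretch. Along the path the bonds change in one stage.

What do C1-C2 and O8-C9 measure on the far side of the saddle point? 51% of the way along the stretch of the path in which the bonds change, the electronic energy at B3LYP-D3(BJ)/def2-SVP in the gas phase lies 11.4 kcal/mol above the complex of the two partners; C1-C2 measures 1.85 Å (bond order 0.65), O8-C9 measures 2.16 Å (0.35). The point at 51% of that stretch is not the path's end: its energy stands 30.6 kcal/mol above the minimum at the product end of the path. The step as computed has a reaction energy that comes to -19.2 kcal/mol between the minima at the two ends of the path, in electronic energy at B3LYP-D3(BJ)/def2-SVP in the gas phase.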